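Let us start with what the forecaster could see: two drawn molecules, the bonds that change, and the question. It could see no length, no energy and no bond order. On the board, partner A is `[CH2:7]=[CH:6]/[CH:4]=[CH:3]\Cl`, which bears C3, C4, C6 and C7, and partner B is `O=C1C=CC(=O)[C:1](Br)=[CH:8]1`, which bears C1 and C8. Partner A is a chain of four carbons with a chlorine on C3 at one end and a plain methylene, C7, at the other. Partner B is a six-membered ring with two carbonyl groups, a bromine on C1 and a hydrogen on C8. C7-C1 forms and C3-C8 forms, so a new six-membered ring closes onto the old one, and C1 ends up bearing four non-hydrogen neighbours.

Now the reasoning from the drawings alone. The forecaster reasoned that the double bond of the ring partner, flanked by two carbonyl groups and bearing bromine, would be hungry for electrons, and that the chlorinated chain would be only a weak giver of them. It reasoned that the approach to the bromine-bearing carbon would be the harder one, so that C7-C1 should be the longer of the two contacts at the saddle point. The forecaster argued that C8 would be the more open terminus, and that chlorine could steady positive character growing on C3, so that C3-C8 should be the tighter contact. The forecaster thought that the cis chlorine would make the folded chain costly to reach and would push the barrier above that of an unsubstituted chain. As for the look of the saddle point, the forecaster judged that both contacts would lie in the usual range with the ring organised but the carbons not yet pyramidal, and that the geometry should therefore be central.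

We turn to the optimised saddle point, whose reacting atoms make a ring of six atoms, endo, and we ask how close the methylene end has come to the bromine-bearing carbon. The calculation places C7-C1 at 2.33 Å at the transition state. On that distance, the forecast of 2.50 Å for C7-C1 was 0.17 Å too long. At the chlorine end of the chain we find C3-C8 at 2.14 Å. The forecast of 2.20 Å for C3-C8 was 0.06 Å too long, which counts as a hit.

Next we ask how high the saddle point lies. A word on conventions: the level is PBE0-D3(BJ)/def2-TZVP//B3LYP-D3(BJ)/def2-SVP in the gas phase and the energies are given in electronic energy, unless something else is named; a barrier is counted from the separated molecules. With that set, the computed climb is a barrier in electronic energy above the separated molecules at PBE0-D3(BJ)/def2-TZVP//B3LYP-D3(BJ)/def2-SVP in the gas phase that comes to 15.9 kcal/mol. For this height, the blind forecast of 14.5 kcal/mol for the barrier in electronic energy above the separated molecules at PBE0-D3(BJ)/def2-TZVP//B3LYP-D3(BJ)/def2-SVP in the gas phase was 1.4 kcal/mol too low, which counts as a hit.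

What remains is where along the way the saddle point stands, and for that we need bond orders; by bond order is meant the Wiberg bond order in the IAO basis, by charge the IAO charge, at B3LYP-D3(BJ)/def2-SVP. In these terms C7-C1 has covered 32% of the way to its product bond order at the transition state, and C3-C8 has covered 42% of the way to its product bond order. Across the pair, the two forming bonds have made 37% of their change in bond order on average. Concerning the position of the saddle point, the blind forecast that the transition state would be central does not hold: this is an early transition state.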